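The nitrogen of the nitrone carries a methylene group with a methyl ester on it, besides its oxygen and a bare methylene end, while the alkene partner carries a formyl group on its inner carbon and nothing on its outer one. The reaction as drawn is `COC(=O)C[N+:4](=[CH2:2])[O-:1].O=C[CH:3]=[CH2:9]>>COC(=O)C[N:4]1[CH2:2][CH2:9][C@H:3](C=O)[O:1]1`. The step drawn here, read from left to right, is a 1,3-dipolar cycloaddition of a nitrone to an alkene. O1 bears the negative formal charge and N4 the positive one. C2-C9 and O1-C3 are new bonds, C2-N4 drops to a single bond, and C9-C3 drops to a single bond. O1, N4, C2, C9 and C3 make up a five-membered ring in the product. The path taken up here is endo, with the formyl group s-cis to the reacting C9-C3 double bond.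

The forecaster reasoned that the aldehyde would lower the frontier orbital energy of the alkene and that the barrier should stay smaller than for an unactivated alkene. The forecaster assumed that the s-cis form would add a small cost to the barrier. The forecaster reasoned that the reaction energy would reflect two new sigma bonds offset by the loss of two pi bonds and of the conjugation of the nitrone.

Unless the sentence names something else, read every energy as electronic energy at ωB97M-V/def2-TZVP on geometries from B3LYP-D3(BJ)/def2-SVP in the gas phase and every barrier as measured from the separated molecules. In the calculation the climb to the transition state is a barrier that comes to 4.1 kcal/mol above the separated molecules, in electronic energy at ωB97M-V/def2-TZVP//B3LYP-D3(BJ)/def2-SVP in the gas phase. For the height of this saddle point, the blind forecast of 12.0 kcal/mol for the barrier in electronic energy above the separated molecules at ωB97M-V/def2-TZVP//B3LYP-D3(BJ)/def2-SVP in the gas phase lies 7.9 kcal/mol over the calculated value.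

The bare electronic energy is one kind of energy among several. Zero-point energy gives a barrier that comes to 6.4 kcal/mol above the separated molecules, in electronic energy with zero-point energy at ωB97M-V/def2-TZVP//B3LYP-D3(BJ)/def2-SVP in the gas phase. Enthalpy gives a barrier that comes to 5.3 kcal/mol above the separated molecules, in enthalpy at ωB97M-V/def2-TZVP//B3LYP-D3(BJ)/def2-SVP in the gas phase. The free energy of activation is the difference in free energy between the transition state and the reactants in their standard state. Its plain harmonic form comes out as a barrier that comes to 20.3 kcal/mol above the separated molecules, in free energy (harmonic, 1 atm) at ωB97M-V/def2-TZVP//B3LYP-D3(BJ)/def2-SVP in the gas phase. The low modes after Grimme give a barrier that comes to 20.2 kcal/mol above the separated molecules, in free energy (low modes after Grimme, 1 atm) at ωB97M-V/def2-TZVP//B3LYP-D3(BJ)/def2-SVP in the gas phase. The standard state is the next choice. The harmonic treatment then gives a barrier that comes to 18.4 kcal/mol above the separated molecules, in free energy (harmonic, 1 M) at ωB97M-V/def2-TZVP//B3LYP-D3(BJ)/def2-SVP in the gas phase, and the Grimme treatment gives a barrier that comes to 18.3 kcal/mol above the separated molecules, in free energy (low modes after Grimme, 1 M) at ωB97M-V/def2-TZVP//B3LYP-D3(BJ)/def2-SVP in the gas phase.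

From where is the climb counted? Counted from the complex of the two partners the barrier in electronic energy at B3LYP-D3(BJ)/def2-SVP in the gas phase is 11.5 kcal/mol higher than counted from the separated molecules. The depth of the complex is no sharp number here: in a double-zeta basis close partners borrow each other's basis functions, and that lowers both the complex and the transition state by a few kcal/mol against the separated molecules. Electronic energy places the saddle point at a barrier that comes to 11.2 kcal/mol above the complex of the two partners, in electronic energy at ωB97M-V/def2-TZVP//B3LYP-D3(BJ)/def2-SVP in the gas phase. The free energy with Grimme's low modes places it at a barrier that comes to 13.3 kcal/mol above the complex of the two partners, in free energy (low modes after Grimme, 1 M) at ωB97M-V/def2-TZVP//B3LYP-D3(BJ)/def2-SVP in the gas phase.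

What remains is where the step leads. The path ends with a -27.4 kcal/mol reaction energy between the minima at the two ends of the path, in electronic energy at ωB97M-V/def2-TZVP//B3LYP-D3(BJ)/def2-SVP in the gas phase. The separated species show a -34.6 kcal/mol reaction energy between the separate, relaxed molecules of the two sides, in electronic energy at ωB97M-V/def2-TZVP//B3LYP-D3(BJ)/def2-SVP in the gas phase. The blind forecast of -26.0 kcal/mol for the reaction energy in electronic energy between the separate, relaxed molecules of the two sides at ωB97M-V/def2-TZVP//B3LYP-D3(BJ)/def2-SVP in the gas phase lies 8.6 kcal/mol over the calculated value.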